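Start with the bonds that have to be made and broken, and read them off the step as drawn: `Clc1ccc([C:4]#[N+:7][S-:5])cc1.C[C:2]#[C:3]C(F)F>>C[c:2]1[c:4](-c2ccc(Cl)cc2)[n:7][s:5][c:3]1C(F)F`. Two bonds form, C4-C2 and S5-C3. Nothing is severed outright: C4-N7 and C2-C3 are drawn as triple bonds on the left and stand as ring bonds on the right.

Now take the two molecules one at a time. In `Clc1ccc([C:4]#[N+:7][S-:5])cc1` you have a chain of three atoms, C4, N7 and S5, with a formal plus charge on N7 and a formal minus charge on S5. C4 carries a benzene ring with a chlorine at the para position. In `C[C:2]#[C:3]C(F)F` the triple bond joins C2 and C3; C2 carries a methyl group and C3 a difluoromethyl group. Where do the two ends of the chain go? Read the labels: C4 meets C2, and S5 meets C3. The product, `C[c:2]1[c:4](-c2ccc(Cl)cc2)[n:7][s:5][c:3]1C(F)F`, holds a five-membered ring with sulfur and nitrogen side by side. Walk around that ring by its labels: S5, N7, C4, C2, C3, and back to S5.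

The step drawn here, read from left to right, is a 1,3-dipolar cycloaddition of a nitrile sulfide to an alkyne.

Four things are open for you. Where along the path does the transition state lie? How high is it? Do the two new bonds change together or one after the other? And in how many stages does the path run?

Here is the footing for everything that comes next. The level is B3LYP-D3(BJ)/def2-SVP in the gas phase and the energies are given in electronic energy, unless something else is named; a barrier is counted from the complex of the two partners. The bond orders are of Wiberg's kind, in the IAO basis.

Take the place of the transition state now. The transition state comes at 25% of the stretch of the path in which the bonds change. Judged by how far the bond changes have come, the transition state is early.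

Stop at that spot and look at the two pairs of atoms that are to be joined, C4 with C2 and S5 with C3. 25% into the stretch of the path in which the bonds change, the electronic energy at B3LYP-D3(BJ)/def2-SVP in the gas phase stands at 18.5 kcal/mol above the complex of the two partners; C4-C2 is 2.37 Å long (bond order 0.21), S5-C3 is 2.63 Å long (0.24).

How high is that, counted as a barrier? The climb comes out in the calculation as an 18.5 kcal/mol barrier in electronic energy above the complex of the two partners at B3LYP-D3(BJ)/def2-SVP in the gas phase. Right beside it stands a 19.1 kcal/mol barrier in electronic energy above the complex of the two partners at ωB97M-V/def2-TZVP//B3LYP-D3(BJ)/def2-SVP in the gas phase.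

Now to the order. Do C4-C2 and S5-C3 move as a pair, or does one of them run out in front? At the transition state, S5-C3 and C4-C2 are about equally far along. Bond by bond, C4-C2 is half changed at 48% of the stretch of the path in which the bonds change, and S5-C3 is half changed at 50% of that stretch.

And the number of stages? The path runs in one stage.

Go on along the path and look at the same two pairs of atoms once more. 76% into the stretch of the path in which the bonds change, the electronic energy at B3LYP-D3(BJ)/def2-SVP in the gas phase stands at 28.0 kcal/mol below the complex of the two partners; C4-C2 is 1.58 Å long (bond order 1.03), S5-C3 is 2.14 Å long (0.91). At 76% of that stretch the path is not yet at its end: the energy there lies 39.2 kcal/mol above the minimum at the product end of the path. The calculation gives a reaction energy in electronic energy between the minima at the two ends of the path at B3LYP-D3(BJ)/def2-SVP in the gas phase that comes to -67.2 kcal/mol. This step's reaction energy is better taken from ωB97M-V/def2-TZVP, which on the same geometries gives -77.3 kcal/mol.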